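In `[CH2:9]=[S+:8][O-:7].C[C:4](C)=[CH:2]C=O>>C[C:4]1(C)[CH2:9][S:8][O:7][C@@H:2]1C=O`, the new bonds to be made are C9-C4 and O7-C2. C9-S8 drops to a single bond, and C4-C2 drops to a single bond.

As drawn, from left to right, this step is a 1,3-dipolar cycloaddition of a sulfine (a thiocarbonyl oxide) to an alkene.

What are the two molecules on the left? The sulfine has a methylene end, C9, doubly bonded to S8. S8 bears the formal positive charge and is singly bonded to O7, which bears the formal negative charge. The alkene is an unsaturated aldehyde: C4 carries two methyl groups, and C2 carries one hydrogen and the formyl group.

What stands on the right? It is one neutral molecule, with a five-membered ring running C4, C9, S8, O7, C2. Both formal charges are gone. C4 now has four carbon neighbours, and C2 is a stereocentre, drawn with one configuration.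

The energies are electronic, in the gas phase; by reaction energy is meant the difference between the separate, relaxed molecules of the two sides; both levels are run on one set of geometries, from B3LYP-D3(BJ)/def2-SVP.

This step's reaction energy reads -38.2 kcal/mol at B3LYP-D3(BJ)/def2-SVP and -31.2 kcal/mol at ωB97M-V/def2-TZVP: the reaction energy shifts by +7.0 kcal/mol.

For this class (512 counted steps), the shift has a median of +8.1 kcal/mol, eight of ten from +6.5 kcal/mol to +9.6 kcal/mol; among those counted, this step lies inside that span.

For a further step of this class, the estimate of the reaction energy at ωB97M-V/def2-TZVP is the value at B3LYP-D3(BJ)/def2-SVP plus 8.1 kcal/mol, with a margin of 1.6 kcal/mol (how far that span reaches from its median); what the margin covers is the shift's spread among the counted steps, not the error of either level.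

For this step the rule yields -38.2 kcal/mol plus 8.1 kcal/mol, that is -30.1 kcal/mol, where ωB97M-V/def2-TZVP gives -31.2 kcal/mol; the difference, 1.1 kcal/mol, is inside the margin.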